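Which bonds have to be made and broken in `COC(=O)[C:1]1=[C:6](C=O)[CH2:5][C:2](=[O:8])[CH2:9]1>>COC(=O)[C:1]([C:6](C=O)=[CH2:5])=[CH2:9].[C-:2]#[O+:8]`, and how high is the barrier of this step?

The step drawn here, read from left to right, is a cheletropic loss of carbon monoxide from a cyclic ketone to a diene.

C5-C2 and C9-C2 are the two bonds that break, and C2 is the atom they share. The reactant is a five-membered ring of C1, C6, C5, C2 and C9. C2 is the ketone carbon: it is doubly bonded to O8 and bears no hydrogen. Its two ring neighbours, C5 and C9, are methylene carbons with two hydrogens each. The remaining ring atoms, C1 and C6, are joined by the carbon-carbon double bond of the ring. C1 bears the methyl ester group and is also bonded to C9. C6 bears the formyl group and is also bonded to C5. Each methylene carbon therefore stands between C2 and one substituted carbon. The ester and formyl groups keep all their own bonds, and every hydrogen stays on its atom.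

On the making side, no bond joins two atoms that were apart in the reactant. The changes lie between atoms already bonded to each other. C5-C6 rises to a double bond, and C1-C9 rises to a double bond. C6-C1 drops to a single bond. C2-O8 rises to a triple bond. The ring is gone: the right-hand side holds carbon monoxide and an open-chain diene with methylene ends at C5 and C9, whose inner carbons C6 and C1 bear the formyl and the methyl ester group.

Counted from the reactant at its lowest located minimum; in this class one molecule passes through the saddle point; all at B3LYP-D3(BJ)/def2-SVP in the gas phase, the geometries and harmonic frequencies too. Vibrations keep half a quantum each even at absolute zero: the zero-point energy; its change on the way to the saddle point goes into the barrier. This reaction's barrier: 53.8 kcal/mol in electronic energy, 51.6 kcal/mol with zero-point energy; the correction is -2.2 kcal/mol. 383 reactions of the class are counted: their median correction is -2.5 kcal/mol, and four of five run from -2.8 kcal/mol to -2.3 kcal/mol. What to try on a further reaction of the class: take off 2.5 kcal/mol, allow a margin of 0.3 kcal/mol; at least four cases in five stayed inside that. Here: 51.3 kcal/mol with the median correction, 51.6 kcal/mol by the calculation: 0.3 kcal/mol apart, inside the margin.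

How often such an estimate holds was counted on some computed cases of the class; for further cases it may hold less often.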